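How far along its path does the saddle point of this step lie, and does this step go with the rest of its class?

Let us begin at the reactant end of the path, before any bond has started to change. Two molecules are present there, each still whole, and the reaction as drawn runs `COC(=O)[N-:2][N+:9](C)=[CH2:4].CS[C:5]#[C:3]C>>COC(=O)[N:2]1[N:9](C)[CH2:4][C:5](SC)=[C:3]1C`. The step drawn here, read from left to right, is a 1,3-dipolar cycloaddition of an azomethine imine to an alkyne.

Take the azomethine imine, `COC(=O)[N-:2][N+:9](C)=[CH2:4]`, and read it along its chain of three atoms: N2, N9, C4. N2 carries the formal negative charge and bears a methoxycarbonyl group. N9 carries the formal positive charge and bears a methyl group; it has a single bond to N2 and a double bond to C4. C4 is a methylene end, with two hydrogens and no other substituent.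

Now take the alkyne, `CS[C:5]#[C:3]C`. Its triple bond joins C5 and C3, and its two ends differ: C5 bears a methylthio group, attached through sulfur, and C3 bears a methyl group.

Next, look at the other side of the arrow, at `COC(=O)[N:2]1[N:9](C)[CH2:4][C:5](SC)=[C:3]1C`. Walk around the new ring from N2 to C3, on to C5, on to C4, on to N9 and back to N2, and you count five ring atoms. Two new bonds close this ring. C4-C5 forms, joining the methylene end to the sulfur-bearing carbon of the alkyne. N2-C3 forms, joining the nitrogen with the methoxycarbonyl group to the methyl-bearing carbon of the alkyne.

No bond breaks in this step, but two bonds change their order. C4-N9 drops to a single bond, and C5-C3 drops to a double bond, which now stands inside the ring. The formal charges on N2 and N9 are gone from the drawn product, and the nitrogen-nitrogen bond stays single on both sides of the arrow.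

Every substituent stays on its atom. In the product, N2 still bears the methoxycarbonyl group, N9 its methyl group, C5 its methylthio group and C3 its methyl group, while C4 is now a ring methylene group between N9 and C5.

A bond's progress is the share made of its change in Wiberg bond order from end to end of the path; the energies, electronic, in the gas phase, at B3LYP-D3(BJ)/def2-SVP, count from the complex of the two partners. The step has a barrier of 9.9 kcal/mol and a reaction energy of -57.5 kcal/mol. The saddle point in numbers: C4-C5 2.25 Å (bond order 0.28) and N2-C3 2.35 Å (bond order 0.22). 25%: so far, on the mean, the two forming bonds have come at the saddle point; over 57 steps of the class, computed alike, the median is 24%, and the middle eight tenths run from 23% to 26%: this step lies at the upper edge of that span. Cut in two at their median reaction energy, -58.7 kcal/mol, these steps part so: the more downhill half has its saddle points at a median of 24%, the other half at 25%: in this class the two halves do not part clearly; this step is of the less downhill half. Three classes, computed alike and ordered by their median reaction energies, each with that median and, behind it, the median of how far the bonds have come at its saddle points: this step's class, 57 steps: -58.7 kcal/mol, 24%; a [2+2] cycloaddition of two ketenes to a 4-alkylidene beta-lactone (the diketene type), 251 steps: -30.8 kcal/mol, 33%; a 1,5-shift of an acyl group between the two oxygens of an enol ester of a 1,3-dicarbonyl compound, 73 steps: +0.3 kcal/mol, 50%.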